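`Cl[C:7]#[N+:6][O-:8].COC(=O)[C:2](Cl)=[CH2:5]`

Five atoms make up the ring in which the bonds change: C7, N6 and O8 of `Cl[C:7]#[N+:6][O-:8]`, and C2 and C5 of `COC(=O)[C:2](Cl)=[CH2:5]`. C7-C2 forms and O8-C5 forms, which closes the ring of `COC(=O)[C@@:2]1(Cl)[C:7](Cl)=[N:6][O:8][CH2:5]1`. In the drawn structures C7-N6 drops to a double bond and C2-C5 drops to a single bond. The ester group and a chlorine stay on C2, and the other chlorine stays on C7.

How high does the saddle point of this step lie? The question needs a convention before it can be answered. In what comes next, energies are given in electronic energy at ωB97M-V/def2-TZVP//B3LYP-D3(BJ)/def2-SVP in the gas phase, unless something else is named, and a barrier is counted from the separated molecules. Under that convention the calculation finds a 9.4 kcal/mol barrier in electronic energy above the separated molecules at ωB97M-V/def2-TZVP//B3LYP-D3(BJ)/def2-SVP in the gas phase.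

What does the zero-point energy do to this number? The answer is that going from electronic energy to electronic energy with zero-point energy at B3LYP-D3(BJ)/def2-SVP in the gas phase moves the barrier, counted from the separated molecules, by 0.8 kcal/mol, which counts as about the same.

What about the enthalpy? The enthalpy of activation is the difference in enthalpy between the saddle point and the starting molecules, that is, the electronic energy with the zero-point and thermal terms added on both sides. For this step, going from electronic energy to enthalpy at B3LYP-D3(BJ)/def2-SVP in the gas phase moves the barrier, counted from the separated molecules, by 0.1 kcal/mol, which counts as about the same.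

What happens on the way to free energy? Here going from electronic energy to free energy (harmonic, 1 atm) at B3LYP-D3(BJ)/def2-SVP in the gas phase raises the barrier, counted from the separated molecules, by 14.5 kcal/mol. The saddle point then stands at a 24.0 kcal/mol barrier in free energy (harmonic, 1 atm) above the separated molecules at ωB97M-V/def2-TZVP//B3LYP-D3(BJ)/def2-SVP in the gas phase.

Does the treatment of the low modes matter? With that treatment the computed value is a 23.2 kcal/mol barrier in free energy (low modes after Grimme, 1 atm) above the separated molecules at ωB97M-V/def2-TZVP//B3LYP-D3(BJ)/def2-SVP in the gas phase.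

And the standard state? Changing it alone leads to a 22.1 kcal/mol barrier in free energy (harmonic, 1 M) above the separated molecules at ωB97M-V/def2-TZVP//B3LYP-D3(BJ)/def2-SVP in the gas phase. With both changes in place the result is a 21.3 kcal/mol barrier in free energy (low modes after Grimme, 1 M) above the separated molecules at ωB97M-V/def2-TZVP//B3LYP-D3(BJ)/def2-SVP in the gas phase.

What do other levels give for the same structures? Side by side, on the geometries optimised at B3LYP-D3(BJ)/def2-SVP, the saddle point's and those of the minima on both sides, the barrier in electronic energy above the separated molecules in the gas phase comes to 4.6 kcal/mol at B3LYP-D3(BJ)/def2-SVP, 13.0 kcal/mol at M06-2X/def2-TZVP, 5.2 kcal/mol at PBE0-D3(BJ)/def2-SVP, 7.7 kcal/mol at PBE0-D3(BJ)/def2-TZVP and 9.4 kcal/mol at ωB97M-V/def2-TZVP.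

How does each stand against the level of the geometry? For one of them, in electronic energy in the gas phase, the change from B3LYP-D3(BJ)/def2-SVP to PBE0-D3(BJ)/def2-SVP//B3LYP-D3(BJ)/def2-SVP moves the barrier, counted from the separated molecules, by 0.6 kcal/mol, which counts as about the same. For the next, in electronic energy in the gas phase, the change from B3LYP-D3(BJ)/def2-SVP to PBE0-D3(BJ)/def2-TZVP//B3LYP-D3(BJ)/def2-SVP raises the barrier, counted from the separated molecules, by 3.1 kcal/mol. Finally, in electronic energy in the gas phase, the change from B3LYP-D3(BJ)/def2-SVP to M06-2X/def2-TZVP//B3LYP-D3(BJ)/def2-SVP raises the barrier, counted from the separated molecules, by 8.4 kcal/mol.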